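Start with the bonds that have to be made and broken, and read them off the reaction as drawn: `CC[N+:6](=[CH2:4])[O-:8].C/[N:7]=[CH:3]/CC(F)(F)F>>CC[N:6]1[CH2:4][C@@H:3](CC(F)(F)F)[N:7](C)[O:8]1`. The step drawn here, read from left to right, is a 1,3-dipolar cycloaddition of a nitrone to an imine. This way round is one of two ways in which these two partners could add; calculation alone does not settle which way such partners take in an experiment. What has to be made? C4-C3 forms between the methylene carbon of the nitrone and the carbon of the imine, and O8-N7 forms between the nitrone oxygen and the imine nitrogen. And what has to be broken? Outright, nothing: C4-N6 drops to a single bond, and C3-N7 drops to a single bond. Now look at what sits at the reacting atoms. In the nitrone, N6 carries an ethyl group and the formal positive charge, O8 carries the formal negative charge, and C4 has two hydrogens. In the imine, N7 carries a methyl group, and C3 carries one hydrogen and a trifluoroethyl group. What do you get? A neutral five-membered ring, with C3 as its stereocentre. The transition state on this path is exo: the methyl group on N7 points away from N6. A barrier is counted from the separated molecules; no structure was relaxed in a solvent model: each such model acts on the gas-phase geometries as they are; one level serves throughout, B3LYP-D3(BJ)/def2-SVP, and the energies are electronic. For this step the calculation gives a barrier of 14.2 kcal/mol in the gas phase and of 15.8 kcal/mol in a conductor-like polarizable continuum model of toluene: the change of medium shifts the barrier by +1.6 kcal/mol. Taking the 63 counted steps of the class together, the same change of medium shifts the barrier by +1.9 kcal/mol in the median, and by +1.2 kcal/mol to +2.5 kcal/mol in eight of ten; this step, itself not counted, lies within that span; like most steps that carry a note of their own, this step was left out of the count. For a further step that belongs to this class, add 1.9 kcal/mol to its barrier in the gas phase to estimate the one in the conductor-like model of toluene; that estimate has a margin of 0.7 kcal/mol, the span's greatest distance from the median; no error of a continuum model is in that margin, only the spread of the shift. On the present step 14.2 kcal/mol plus 1.9 kcal/mol comes out at 16.1 kcal/mol; the calculation in the conductor-like model of toluene gives 15.8 kcal/mol; the two lie 0.3 kcal/mol apart, inside the margin; without the 1.9 kcal/mol of the rule the gap is 1.6 kcal/mol.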